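Notes on the groups at the reacting atoms, straight from the drawing: `CC(=O)OC[CH2:2][N+:3]#[C-:6]>>CC(=O)OC[CH2:2][C:6]#[N:3]`. The step drawn here, read from left to right, is a rearrangement of an isocyanide to a nitrile.

Reactant, `[C-:6]#[N+:3][CH2:2]COC(C)=O`: C2 is a methylene carbon. It carries two hydrogens, N3 and a second methylene carbon, which has no label. That second methylene carbon carries the ester oxygen of an acetate group, and this oxygen is two bonds from C2. The ester's carbonyl carbon and methyl group are drawn the same way on both sides of the arrow, and none of the ester's atoms has a label. N3 has two neighbours, C2 and C6, and is drawn with a formal positive charge. C6 is the end atom of the chain, with N3 as its one neighbour, and is drawn with a formal negative charge. N3 and C6 are joined by a triple bond, drawn on both sides of the arrow. Neither molecule has a ring.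

Two bonds change, and both are at C2. C2-N3 breaks, and C2-C6 forms. The atom pair N3 and C6 stays joined throughout the drawn change, and what differs is which of its two ends is attached to the chain. In the product, `CC(=O)OC[CH2:2][C:6]#[N:3]`, C2 still carries its two hydrogens and the second methylene carbon, and its new bond goes to C6. C6 now bears C2 and N3, N3 is the end atom of the chain, and the new cyano group is neutral as drawn.

On geometries from B3LYP-D3(BJ)/def2-SVP throughout: electronic energies in the gas phase, with barriers from the reactant at its lowest located minimum. +0.2 kcal/mol: by so much this step's barrier moves from B3LYP/def2-SVP, 43.9 kcal/mol, to B3LYP-D3(BJ)/def2-SVP, 44.1 kcal/mol. Eight of ten of the 192 steps of its class computed alike show a move between -0.1 kcal/mol and +0.4 kcal/mol, with a median of +0.2 kcal/mol: this step lies inside that span. Between B3LYP/def2-SVP and B3LYP-D3(BJ)/def2-SVP the class's median move is small, +0.2 kcal/mol: on a next step of this class computed alike it is the allowance that counts: 0.3 kcal/mol around the barrier at B3LYP/def2-SVP with the median added, as in eight of ten or more of these steps. On this step itself 43.9 kcal/mol with the median added gives 44.1 kcal/mol, 0.0 kcal/mol from the 44.1 kcal/mol at B3LYP-D3(BJ)/def2-SVP: within that allowance.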